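Student: When `Nc1cocn1` closes to the bicyclic `NC1=NC2OC12`, what happens along the way, and how high is the climb?

Tutor: Start with the bonds, using the labels of `N[c:9]1[n:4][cH:2]o[cH:6]1>>N[C:9]1=[N:4][CH:2]2O[CH:6]21`. One new bond is made: C2-C6 forms. Nothing in the drawing is broken outright. C9-C6, drawn within the delocalised five-membered ring of the reactant, drops to a single bond in the product. C9-N4 rises to a double bond. C2-N4 drops to a single bond. The amino group stays on C9 throughout, and the ring oxygen stays joined to both C2 and C6.

Now look at what the new bond does to the skeleton. C2 and C6 are the two carbon atoms that flank the ring oxygen. Once they are tied to each other, the oxygen and these two carbons make a ring of three atoms, and that is also the smallest ring through C2 and C6 at the transition state. On the other side, C2, C6, C9 and N4 make a ring of four atoms. So one ring of five atoms turns into two small rings that share an edge.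

That leaves several things open. How high is the barrier? Where along the path does the transition state lie? How long is the distance between C2 and C6 at different places on the way, and how much of a bond is there? Does the path run in one stage or in several?

Two conventions are needed for the walk. On energies, what follows is electronic energy at B3LYP-D3(BJ)/def2-SVP in the gas phase wherever nothing else is named, with each barrier counted from the minimum at the reactant end of the path. On bonding, bond orders are Wiberg bond orders in the IAO basis.

Begin near the reactant end of the stretch and look at the two carbons beside the oxygen. The calculation finds that at 4% of the stretch of the path in which the bonds change the electronic energy at B3LYP-D3(BJ)/def2-SVP in the gas phase is 87.2 kcal/mol above the minimum at the reactant end of the path, with C2-C6 at 1.97 Å (bond order 0.22).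

The next thing to ask is where the top of the profile sits. According to the calculation, the transition state comes at 18% of the stretch of the path in which the bonds change. In terms of bonding, judged by how far the bond changes have come, the transition state is early. The height of that top is the path's own barrier, and the calculation gives a barrier of 88.9 kcal/mol in electronic energy above the minimum at the reactant end of the path at B3LYP-D3(BJ)/def2-SVP in the gas phase. With the energy taken again on the same geometries, it gives a barrier of 85.2 kcal/mol in electronic energy above the minimum at the reactant end of the path at ωB97M-V/def2-TZVP//B3LYP-D3(BJ)/def2-SVP in the gas phase.

You also asked about stages. Here the calculation says that the path runs in one stage.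

Now move past the top and look once more at the same pair of carbons, at their distance and at the bond order between them. The calculation finds that at 26% of the stretch of the path in which the bonds change the electronic energy at B3LYP-D3(BJ)/def2-SVP in the gas phase is 88.4 kcal/mol above the minimum at the reactant end of the path, with C2-C6 at 1.86 Å (bond order 0.50).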